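In `O=[C:1]=[C:3](Cl)Cl.CC(C)(C(=O)C(F)(F)F)[C:6]#[CH:8]>>CC(C)(C(=O)C(F)(F)F)[C:6]1=[CH:8][C:3](Cl)(Cl)[C:1]1=O`, two bonds have to form: C3-C8 joins the dichlorinated carbon of the ketene to the terminal alkyne carbon, and C1-C6 joins the central carbon of the ketene to the inner alkyne carbon. C3-C1 drops to a single bond. C6-C8 is drawn triple on the left and double on the right.

The atoms C1, C3, C8 and C6 make up a ring of four in the drawn product. C1 keeps its oxygen, C3 keeps its two chlorines and C8 keeps its hydrogen. C6 keeps the carbon that bears two methyl groups and the ketone with the trifluoromethyl group.

The step drawn here, read from left to right, is a [2+2] cycloaddition of a ketene with an alkyne to a cyclobutenone.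

Where was the saddle point of this step located? It and the minima on both sides were optimised at B3LYP-D3(BJ)/def2-SVP, and each further level here is a single point on those geometries. Two questions stay open: how high is the barrier at each level, and what reaction energy stands beside it?

What does the geometry's own level give? The setting, unless another is named: electronic energy, B3LYP-D3(BJ)/def2-SVP, the gas phase, with a barrier measured from the separated molecules. The calculation finds a barrier that comes to 10.0 kcal/mol above the separated molecules, in electronic energy at B3LYP-D3(BJ)/def2-SVP in the gas phase. Across the whole step stands a reaction energy that comes to -58.3 kcal/mol between the separate, relaxed molecules of the two sides, in electronic energy at B3LYP-D3(BJ)/def2-SVP in the gas phase.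

What comes of a single point at B3LYP-D3(BJ)/def2-TZVP? This one yields a barrier that comes to 14.8 kcal/mol above the separated molecules, in electronic energy at B3LYP-D3(BJ)/def2-TZVP//B3LYP-D3(BJ)/def2-SVP in the gas phase. For the two sides of the step it has a reaction energy that comes to -50.6 kcal/mol between the separate, relaxed molecules of the two sides, in electronic energy at B3LYP-D3(BJ)/def2-TZVP//B3LYP-D3(BJ)/def2-SVP in the gas phase. Set against B3LYP-D3(BJ)/def2-SVP, B3LYP-D3(BJ)/def2-TZVP//B3LYP-D3(BJ)/def2-SVP raises the barrier, counted from the separated molecules, by 4.8 kcal/mol; both barriers are in electronic energy in the gas phase.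

Three single points remain. What does ωB97X-D/def2-SVP make of the saddle point? Here the calculation has a barrier that comes to 14.6 kcal/mol above the separated molecules, in electronic energy at ωB97X-D/def2-SVP//B3LYP-D3(BJ)/def2-SVP in the gas phase. The two sides of the step are separated by a reaction energy that comes to -63.3 kcal/mol between the separate, relaxed molecules of the two sides, in electronic energy at ωB97X-D/def2-SVP//B3LYP-D3(BJ)/def2-SVP in the gas phase. Set against B3LYP-D3(BJ)/def2-SVP, ωB97X-D/def2-SVP//B3LYP-D3(BJ)/def2-SVP raises the barrier, counted from the separated molecules, by 4.6 kcal/mol; both barriers are in electronic energy in the gas phase.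

And ωB97X-D/def2-TZVP, the next name in the series? The saddle point now stands at a barrier that comes to 19.0 kcal/mol above the separated molecules, in electronic energy at ωB97X-D/def2-TZVP//B3LYP-D3(BJ)/def2-SVP in the gas phase. The product side comes with a reaction energy that comes to -55.6 kcal/mol between the separate, relaxed molecules of the two sides, in electronic energy at ωB97X-D/def2-TZVP//B3LYP-D3(BJ)/def2-SVP in the gas phase. Set against B3LYP-D3(BJ)/def2-SVP, ωB97X-D/def2-TZVP//B3LYP-D3(BJ)/def2-SVP raises the barrier, counted from the separated molecules, by 9.0 kcal/mol; both barriers are in electronic energy in the gas phase.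

What is left is ωB97X-D/6-311+G(d,p), so what does that single point return for the step? Its answer is a barrier that comes to 16.8 kcal/mol above the separated molecules, in electronic energy at ωB97X-D/6-311+G(d,p)//B3LYP-D3(BJ)/def2-SVP in the gas phase. For the step as a whole it returns a reaction energy that comes to -59.2 kcal/mol between the separate, relaxed molecules of the two sides, in electronic energy at ωB97X-D/6-311+G(d,p)//B3LYP-D3(BJ)/def2-SVP in the gas phase. Set against B3LYP-D3(BJ)/def2-SVP, ωB97X-D/6-311+G(d,p)//B3LYP-D3(BJ)/def2-SVP raises the barrier, counted from the separated molecules, by 6.8 kcal/mol; both barriers are in electronic energy in the gas phase.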